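`CC(C)O[C:6](/[CH:3]=[N:4]/C)=[N+:5]=[N-:8]`

Note to self, groups first. C6 carries an isopropoxy group through its oxygen and also the diazo unit, with N5 bearing the formal plus charge and N8 the formal minus charge at the end of the chain. C6 is joined to C3, which carries one hydrogen. C3 is double-bonded to N4, and N4 carries a methyl group.

The step as drawn: `CC(C)O[C:6](/[CH:3]=[N:4]/C)=[N+:5]=[N-:8]>>CC(C)O[c:6]1[cH:3][n:4](C)[n:8][n:5]1`.

The step drawn here, read from left to right, is a ring closure of an alpha-diazoimine to a 1,2,3-triazole.

The drawn product has a five-membered ring. The new bond is N4-N8, the one bond that forms as drawn.

The forecaster pictured the N4 lone pair attacking N8 along the conjugated chain from N8 to N4. It reasoned that a rotation about the C3-C6 single bond should bring N4 and N8 close at small cost. The forecaster argued that the isopropoxy group should push charge toward N5 and N8, and that this should raise the barrier a little. It still expected an easy closure with little bond breaking ahead of bond formation. The forecaster reasoned that the conversion of a charge-separated diazo unit into an aromatic triazole should provide a strong driving force. It expected the isopropoxy group to moderate this slightly by stabilizing the open diazo form, but that premise is mistaken, since an alkoxy donor on the diazo carbon tends to destabilize a diazo compound.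

So how high is the climb to the saddle point? One convention for everything below: energies are given in electronic energy at ωB97M-V/def2-TZVP//B3LYP-D3(BJ)/def2-SVP in the gas phase, unless something else is named, and a barrier is counted from the reactant at its lowest located minimum.

The calculation gives a barrier of 8.6 kcal/mol in electronic energy above the reactant at its lowest located minimum at ωB97M-V/def2-TZVP//B3LYP-D3(BJ)/def2-SVP in the gas phase.

The blind forecast of 13.0 kcal/mol for the barrier in electronic energy above the reactant at its lowest located minimum at ωB97M-V/def2-TZVP//B3LYP-D3(BJ)/def2-SVP in the gas phase was 4.4 kcal/mol too high.

Now the same structures under other functionals. Side by side, the barrier in electronic energy above the reactant at its lowest located minimum in the gas phase, always with the saddle point and the minima on both sides as optimised at B3LYP-D3(BJ)/def2-SVP, comes to 6.6 kcal/mol at B3LYP-D3(BJ)/def2-SVP, 8.8 kcal/mol at M06-2X/6-31G(d), 7.8 kcal/mol at PBE0-D3(BJ)/def2-TZVP, 9.1 kcal/mol at ωB97X-D/def2-TZVP and 8.6 kcal/mol at ωB97M-V/def2-TZVP.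

Each alternative also gets its own line against the starting functional. In electronic energy in the gas phase, the change from B3LYP-D3(BJ)/def2-SVP to M06-2X/6-31G(d)//B3LYP-D3(BJ)/def2-SVP raises the barrier, counted from the reactant at its lowest located minimum, by 2.2 kcal/mol. Next, in electronic energy in the gas phase, the change from B3LYP-D3(BJ)/def2-SVP to PBE0-D3(BJ)/def2-TZVP//B3LYP-D3(BJ)/def2-SVP raises the barrier, counted from the reactant at its lowest located minimum, by 1.2 kcal/mol. Also, in electronic energy in the gas phase, the change from B3LYP-D3(BJ)/def2-SVP to ωB97X-D/def2-TZVP//B3LYP-D3(BJ)/def2-SVP raises the barrier, counted from the reactant at its lowest located minimum, by 2.5 kcal/mol.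

Solvent comes in last, with two continuum models for each of two solvents. Going from the gas phase to a conductor-like polarizable continuum model of acetonitrile at B3LYP-D3(BJ)/def2-SVP, in electronic energy, moves the barrier, counted from the reactant at its lowest located minimum, by 0.3 kcal/mol, which counts as about the same. With the second model, going from the gas phase to the SMD (solvation model based on density) continuum model of acetonitrile at B3LYP-D3(BJ)/def2-SVP, in electronic energy, moves the barrier, counted from the reactant at its lowest located minimum, by 0.9 kcal/mol, which counts as about the same. For the other solvent, going from the gas phase to a conductor-like polarizable continuum model of toluene at B3LYP-D3(BJ)/def2-SVP, in electronic energy, moves the barrier, counted from the reactant at its lowest located minimum, by 0.1 kcal/mol, which counts as about the same. Finally, going from the gas phase to the SMD (solvation model based on density) continuum model of toluene at B3LYP-D3(BJ)/def2-SVP, in electronic energy, moves the barrier, counted from the reactant at its lowest located minimum, by 0.8 kcal/mol, which counts as about the same.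

That leaves where the step leads.

The step ends at a -34.2 kcal/mol reaction energy in electronic energy between the minima at the two ends of the path at ωB97M-V/def2-TZVP//B3LYP-D3(BJ)/def2-SVP in the gas phase.

The calculation also has a -30.8 kcal/mol reaction energy in electronic energy between the minima at the two ends of the path at B3LYP-D3(BJ)/def2-SVP in the gas phase.

The step shows a -35.8 kcal/mol reaction energy in electronic energy between the separate, relaxed molecules of the two sides at ωB97M-V/def2-TZVP//B3LYP-D3(BJ)/def2-SVP in the gas phase.

The blind forecast of -38.0 kcal/mol for the reaction energy in electronic energy between the separate, relaxed molecules of the two sides at ωB97M-V/def2-TZVP//B3LYP-D3(BJ)/def2-SVP in the gas phase was 2.2 kcal/mol too low.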